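Question: which bonds change in the step `C1CC1[C:7]([CH:2]=[CH2:3])=[N+:5]=[N-:8]>>C1CC1[C:7]1=[CH:2][CH2:3][N:8]=[N:5]1`, and how large is its barrier?

In the reactant, C7 bears no hydrogen and carries three groups: a cyclopropyl group, a vinyl group and a diazo group. The cyclopropyl group has a three-membered ring of unlabelled carbons, and none of its bonds is on the list of bonds that change. The vinyl group consists of C2, which bears one hydrogen and is bound to C7, and C3, a methylene end with two hydrogens. The diazo group consists of N5, which is bound to C7 and carries the formal positive charge, and N8, the terminal atom, which carries the formal negative charge. Read along the open chain, the atoms are C3, C2, C7, N5 and N8, and the two ends of this chain are C3 and N8.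

The step drawn here, read from left to right, is a 1,5-electrocyclisation of a vinyldiazo compound to a 3H-pyrazole.

The two chain ends are joined: C3-N8 forms. This is the one bond drawn as new, and no bond is drawn as breaking. In the same step C3-C2 and C7-N5 drop to single bonds, and C2-C7 rises to a double bond. N5-N8 is drawn as a double bond on both sides of the arrow. Every hydrogen stays on its carbon.

The product has a five-membered ring of C7, C2, C3, N8 and N5, and its drawing carries no formal charges. C3 is now a ring methylene bound to N8, C2 is a ring carbon with one hydrogen, and C7 is a ring carbon that bears the cyclopropyl group.

Both barriers count from the reactant at its lowest located minimum, at B3LYP-D3(BJ)/def2-SVP in the gas phase, with geometries and harmonic frequencies of that level; in this class one molecule passes through the saddle point. Added here is the change in zero-point energy, the energy that a molecule's vibrations keep even at absolute zero. 25.7 kcal/mol in electronic energy, 24.7 kcal/mol with zero-point energy: a correction of -1.0 kcal/mol. Four in five of 57 counted reactions of the class show a correction from -1.2 kcal/mol to -0.8 kcal/mol, median -1.0 kcal/mol. Among these reactions a correction of -1.0 kcal/mol brought the electronic barrier to the one with zero-point energy, within a margin of 0.2 kcal/mol, in at least four cases in five. For this reaction the median correction gives 24.7 kcal/mol, the computed barrier 24.7 kcal/mol: a gap of 0.0 kcal/mol, inside the margin.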